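Notes to self on the ring closure `C=C(O)C(=C)/[CH:6]=[NH+:8]\[O-:3]>>C=C(O)C(=C)[CH:6]1[O:3][NH:8]1`. Start from the drawing. The reactant `C=C(O)C(=C)/[CH:6]=[NH+:8]\[O-:3]` has C6 doubly bonded to N8, and N8 carries a hydrogen, a formal positive charge and the oxygen O3, which holds the formal negative charge. C6 has one hydrogen of its own, and its other neighbour is a carbon that bears a terminal methylene group. That carbon is in turn joined to a second alkene carbon, which carries a hydroxyl group and its own methylene end. So the reacting unit hangs on a branched diene with an enol in it, and none of that side chain changes in the drawing.

In the product `C=C(O)C(=C)[CH:6]1[NH:8][O:3]1` the formal charges are gone, and carbon, nitrogen and oxygen make a ring of three as drawn. O3 is already bonded to N8, so only one new bond is needed. C6-O3 forms. C6-N8 drops to a single bond. At the saddle point the reacting atoms C6, N8 and O3 form a ring of three atoms.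

The saddle point and the minima on both sides of it were optimised at B3LYP-D3(BJ)/def2-SVP; the other levels are single points on those structures. Convention for everything below: energies are given in electronic energy at B3LYP-D3(BJ)/def2-SVP in the gas phase, unless something else is named, and a barrier is counted from the minimum at the reactant end of the path.

How high is the barrier for closing O3 onto C6, and what number does each level give for it? At the geometry's own level the closure comes with a 49.1 kcal/mol barrier in electronic energy above the minimum at the reactant end of the path at B3LYP-D3(BJ)/def2-SVP in the gas phase. With the dispersion term left off, the single points yield a 49.4 kcal/mol barrier in electronic energy above the minimum at the reactant end of the path at B3LYP/def2-SVP//B3LYP-D3(BJ)/def2-SVP in the gas phase. The third level returns a 45.7 kcal/mol barrier in electronic energy above the minimum at the reactant end of the path at ωB97M-V/def2-TZVP//B3LYP-D3(BJ)/def2-SVP in the gas phase.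

What is the energy between the two ends of the path? For the geometry's own level I have a 17.3 kcal/mol reaction energy in electronic energy between the minima at the two ends of the path at B3LYP-D3(BJ)/def2-SVP in the gas phase. Next stands a 16.9 kcal/mol reaction energy in electronic energy between the minima at the two ends of the path at B3LYP/def2-SVP//B3LYP-D3(BJ)/def2-SVP in the gas phase. The third entry is a 7.9 kcal/mol reaction energy in electronic energy between the minima at the two ends of the path at ωB97M-V/def2-TZVP//B3LYP-D3(BJ)/def2-SVP in the gas phase.

Now the shifts of the barrier against the geometry's own level, same order. On the dispersion term: at B3LYP-D3(BJ)/def2-SVP, in electronic energy, the D3(BJ) dispersion term moves the barrier, counted from the minimum at the reactant end of the path, by 0.2 kcal/mol, which counts as about the same. For the third level, in electronic energy in the gas phase, the change from B3LYP-D3(BJ)/def2-SVP to ωB97M-V/def2-TZVP//B3LYP-D3(BJ)/def2-SVP lowers the barrier, counted from the minimum at the reactant end of the path, by 3.4 kcal/mol.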